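What has to happen to the bonds when these two molecules react, and how high is the barrier: `CC(=O)[C:6]#[N+:9][O-:4].N#C[C:7]1=[CH:2]CCC1=O>>CC(=O)[C:6]1=[N:9][O:4][C@:7]2(C#N)C(=O)CC[C@H:2]12`?

The step drawn here, read from left to right, is a 1,3-dipolar cycloaddition of a nitrile oxide to an alkene.

Two new bonds have to be made, C6-C2 and O4-C7, and as drawn none has to be broken outright. C6-N9 drops from a triple to a double bond, and C2-C7 drops from a double to a single bond.

Now take the two molecules in turn. The nitrile oxide `CC(=O)[C:6]#[N+:9][O-:4]` is an open chain. Its C6 carries an acetyl group and is triply bonded to N9. N9 bears a formal positive charge, and O4, at the end of the chain, bears a formal negative charge. The alkene `N#C[C:7]1=[CH:2]CCC1=O` is a five-membered ring ketone, and its carbon-carbon double bond lies in the ring. C7 carries the cyano group and is bonded to the ketone carbon. C2 carries one hydrogen and is bonded to a ring methylene, and a second methylene links that one to the ketone carbon.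

The two ends of the alkene differ as drawn, and the reaction pairs them in one way: C6 bonds to C2, the end with the hydrogen, while O4 bonds to C7, the end with the cyano group. At the transition state the reacting atoms form a ring of five atoms.

The product holds a new five-membered ring of C6, N9, O4, C7 and C2, fused to the original carbon ring through C2-C7. The formal charges are gone. C7 now bears O4 beside its cyano group, C2 bears C6 beside its hydrogen, and C6 keeps its acetyl group.

In this class two molecules meet at the saddle point; level, geometries and harmonic frequencies: B3LYP-D3(BJ)/def2-SVP; ideal gases, 298.15 K, 1 atm each; barriers count from the separated molecules. From electronic to Gibbs free energy a barrier adds three changes: zero-point energy, thermal enthalpy, and entropy times minus the temperature. A correction of +13.8 kcal/mol leads from 4.5 kcal/mol in electronic energy to 18.3 kcal/mol in free energy. The entropy term alone comes to +13.5 kcal/mol: at the saddle point two molecules move as one unit, and free motion has turned into vibration. 1,460 reactions of the class are counted: their median correction is +13.2 kcal/mol, and four of five run from +11.6 kcal/mol to +14.5 kcal/mol; here it lies inside that range. Adding 13.2 kcal/mol to the electronic barrier of each of these reactions gave the one in free energy to within 1.6 kcal/mol in at least four cases in five: the margin to keep. Here: 17.7 kcal/mol by the sum, 18.3 kcal/mol by the calculation: 0.6 kcal/mol apart, inside the margin.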